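Let us put the step on the board: `C[C:4]#[N+:9][O-:5].O=S(=O)(c1ccc(Cl)cc1)[C:6]#[N:3]>>C[c:4]1[n:9][o:5][c:6](S(=O)(=O)c2ccc(Cl)cc2)[n:3]1`. C4 carries a methyl group and a triple bond to N9. N9 bears the formal plus charge, and O5, bonded to N9, bears the formal minus charge. In the other molecule C6 is bonded to the sulfonyl sulfur, which also carries a para-chlorophenyl ring, and a triple bond joins C6 to N3.

As drawn, from left to right, this step is a 1,3-dipolar cycloaddition of a nitrile oxide to a cyano group.

Reading across the arrow, two bonds form, C4-N3 and O5-C6. The drawn product has a ring of five atoms, C4, N9, O5, C6 and N3, with the methyl group still on C4 and the sulfonyl group still on C6, and it carries no formal charges.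

Between those two ends lies a saddle point, and we want its height. Several correct numbers can be written for that one saddle point, so what exactly are we quoting? How high is it on the scale we choose? How far does the figure move when the structures stay put and the energy comes from other levels? And what happens when a continuum surrounds the molecules?

To fix our terms, here the level is ωB97M-V/def2-TZVP//B3LYP-D3(BJ)/def2-SVP in the gas phase, energies are told in electronic energy and a barrier is measured from the separated molecules, save where something else is named. For these two molecules the calculation finds a barrier that comes to 8.8 kcal/mol in electronic energy above the separated molecules at ωB97M-V/def2-TZVP//B3LYP-D3(BJ)/def2-SVP in the gas phase.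

Now we hold the geometries still and change only the way the energy is evaluated. One set of structures, the saddle point and the minima on both sides as optimised at B3LYP-D3(BJ)/def2-SVP, gives a barrier in electronic energy above the separated molecules in the gas phase of 5.1 kcal/mol at B3LYP-D3(BJ)/def2-SVP, 8.3 kcal/mol at B3LYP-D3(BJ)/def2-TZVP, 9.1 kcal/mol at M06-2X/6-311+G(d,p), 7.9 kcal/mol at PBE0-D3(BJ)/def2-TZVP and 8.8 kcal/mol at ωB97M-V/def2-TZVP. Let us write those entries as shifts against the level that produced the geometries. On the first line of the board, with B3LYP-D3(BJ)/def2-SVP as the reference, B3LYP-D3(BJ)/def2-TZVP//B3LYP-D3(BJ)/def2-SVP gives a barrier, counted from the separated molecules, that is 3.2 kcal/mol higher, in electronic energy in the gas phase. On the second line, with B3LYP-D3(BJ)/def2-SVP as the reference, M06-2X/6-311+G(d,p)//B3LYP-D3(BJ)/def2-SVP gives a barrier, counted from the separated molecules, that is 4.0 kcal/mol higher, in electronic energy in the gas phase. On the third line, with B3LYP-D3(BJ)/def2-SVP as the reference, PBE0-D3(BJ)/def2-TZVP//B3LYP-D3(BJ)/def2-SVP gives a barrier, counted from the separated molecules, that is 2.8 kcal/mol higher, in electronic energy in the gas phase.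

Next come the surroundings of the molecules: two continuum models in each of two media. Taking one medium, at B3LYP-D3(BJ)/def2-SVP, in electronic energy, a conductor-like polarizable continuum model of acetonitrile in place of the gas phase raises the barrier, counted from the separated molecules, by 2.7 kcal/mol, and at B3LYP-D3(BJ)/def2-SVP, in electronic energy, the SMD (solvation model based on density) continuum model of acetonitrile in place of the gas phase raises the barrier, counted from the separated molecules, by 1.6 kcal/mol. Taking the other, at B3LYP-D3(BJ)/def2-SVP, in electronic energy, a conductor-like polarizable continuum model of toluene in place of the gas phase raises the barrier, counted from the separated molecules, by 1.4 kcal/mol, and at B3LYP-D3(BJ)/def2-SVP, in electronic energy, the SMD (solvation model based on density) continuum model of toluene in place of the gas phase raises the barrier, counted from the separated molecules, by 1.1 kcal/mol.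

That leaves the question of where the step leads. The step has a reaction energy of -55.3 kcal/mol in electronic energy between the minima at the two ends of the path at ωB97M-V/def2-TZVP//B3LYP-D3(BJ)/def2-SVP in the gas phase. The path also shows a reaction energy of -49.7 kcal/mol in electronic energy between the minima at the two ends of the path at B3LYP-D3(BJ)/def2-SVP in the gas phase.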